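Start with the two molecules as drawn, `O=C1CC[N+:7](=[CH2:6])[N-:9]1` and `COC[CH:4]=[CH2:8]`. In the ring compound, C6 is a methylene end doubly bonded to N7, which carries the formal plus charge. N9 carries the formal minus charge and sits next to the ring carbonyl group. In the alkene, C4 bears the methoxymethyl group and C8 is a plain methylene end. Written out, the step is `O=C1CC[N+:7](=[CH2:6])[N-:9]1.COC[CH:4]=[CH2:8]>>COC[C@@H:4]1[N:9]2C(=O)CC[N:7]2[CH2:6][CH2:8]1`.

As drawn, from left to right, this step is a 1,3-dipolar cycloaddition of an azomethine imine to an alkene.

Two bonds form, C6-C8 and N9-C4. The double bonds C6-N7 and C8-C4 each drop to a single bond. The saddle point on this path has the exo shape.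

How high should the climb be? The forecaster judged the alkene to be essentially unactivated. It reasoned that the carbonyl group and the ring would stabilise the dipole. It expected these two features to set the height of the barrier.

And what about the whole step? The forecaster reasoned that a pi bond and the delocalised dipole would be traded for two new sigma bonds. It expected the dipole's lost stabilisation to temper the energy release, but it still expected a strongly downhill step.

Now for the calculation: here the level is ωB97M-V/def2-TZVP//B3LYP-D3(BJ)/def2-SVP in the gas phase, energies are told in electronic energy and a barrier is measured from the separated molecules, save where something else is named. On that footing the saddle point stands at a barrier that comes to 8.1 kcal/mol above the separated molecules, in electronic energy at ωB97M-V/def2-TZVP//B3LYP-D3(BJ)/def2-SVP in the gas phase. The blind forecast of 19.0 kcal/mol for the barrier in electronic energy above the separated molecules at ωB97M-V/def2-TZVP//B3LYP-D3(BJ)/def2-SVP in the gas phase turned out 10.9 kcal/mol too high.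

That is one kind of energy, so what happens as you add terms? With vibrations at their zero point, you have a barrier that comes to 9.9 kcal/mol above the separated molecules, in electronic energy with zero-point energy at ωB97M-V/def2-TZVP//B3LYP-D3(BJ)/def2-SVP in the gas phase.

The enthalpy of activation is the difference in enthalpy between the transition state and the starting molecules, with vibrational and thermal motion included. For this step you get a barrier that comes to 9.2 kcal/mol above the separated molecules, in enthalpy at ωB97M-V/def2-TZVP//B3LYP-D3(BJ)/def2-SVP in the gas phase.

Next comes a barrier that comes to 22.9 kcal/mol above the separated molecules, in free energy (harmonic, 1 atm) at ωB97M-V/def2-TZVP//B3LYP-D3(BJ)/def2-SVP in the gas phase. Treat the low modes differently and you have a barrier that comes to 23.4 kcal/mol above the separated molecules, in free energy (low modes after Grimme, 1 atm) at ωB97M-V/def2-TZVP//B3LYP-D3(BJ)/def2-SVP in the gas phase. Change the standard state and you find a barrier that comes to 21.5 kcal/mol above the separated molecules, in free energy (low modes after Grimme, 1 M) at ωB97M-V/def2-TZVP//B3LYP-D3(BJ)/def2-SVP in the gas phase. The harmonic counterpart stands at a barrier that comes to 21.0 kcal/mol above the separated molecules, in free energy (harmonic, 1 M) at ωB97M-V/def2-TZVP//B3LYP-D3(BJ)/def2-SVP in the gas phase.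

From where do you count? Everything so far starts from the separated molecules. Start from the complex instead and you see a barrier that comes to 13.8 kcal/mol above the complex of the two partners, in electronic energy at ωB97M-V/def2-TZVP//B3LYP-D3(BJ)/def2-SVP in the gas phase. From that same complex, the calculation also has a barrier that comes to 16.1 kcal/mol above the complex of the two partners, in free energy (low modes after Grimme, 1 atm) at ωB97M-V/def2-TZVP//B3LYP-D3(BJ)/def2-SVP in the gas phase.

How far apart do the two zeros lie? Counted from the complex of the two partners the barrier in electronic energy at B3LYP-D3(BJ)/def2-SVP in the gas phase is 7.3 kcal/mol higher than counted from the separated molecules. Keep basis-set superposition in mind: with a double-zeta basis, partners that sit close use each other's basis functions, so the complex and the saddle point both come out a few kcal/mol too low relative to the separated molecules.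

Where does the step lead?

The path ends with a -40.2 kcal/mol reaction energy between the minima at the two ends of the path, in electronic energy at ωB97M-V/def2-TZVP//B3LYP-D3(BJ)/def2-SVP in the gas phase. The geometry level has a -36.7 kcal/mol reaction energy between the minima at the two ends of the path, in electronic energy at B3LYP-D3(BJ)/def2-SVP in the gas phase. The two sides show a -48.9 kcal/mol reaction energy between the separate, relaxed molecules of the two sides, in electronic energy at ωB97M-V/def2-TZVP//B3LYP-D3(BJ)/def2-SVP in the gas phase. The blind forecast of -36.0 kcal/mol for the reaction energy in electronic energy between the separate, relaxed molecules of the two sides at ωB97M-V/def2-TZVP//B3LYP-D3(BJ)/def2-SVP in the gas phase turned out 12.9 kcal/mol too high.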